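Which bonds change in `C[Si:4](C)(C)[C:3](c1c(F)c(F)c(F)c(F)c1F)=[O:2]>>C[Si:4](C)(C)[O:2][C:3]c1c(F)c(F)c(F)c(F)c1F`? Si4-O2 forms. Si4-C3 breaks.

The step drawn here, read from left to right, is a 1,2-shift of silicon from carbon to oxygen in an acylsilane.

What does the starting molecule look like at its reacting atoms? In `C[Si:4](C)(C)[C:3](c1c(F)c(F)c(F)c(F)c1F)=[O:2]`, C3 is a carbonyl carbon: it has a double bond to O2 and two single bonds, one to Si4 and one to a carbon of a benzene ring.

What sits on that ring and on silicon? Each of the five remaining ring carbons bears a fluorine, and the ring is a pentafluorophenyl group. Si4 carries three methyl groups and is the silicon of a trimethylsilyl group. O2 has no partner other than C3 in this molecule.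

What does the product look like? In `C[Si:4](C)(C)[O:2][C:3]c1c(F)c(F)c(F)c(F)c1F`, O2 is bonded to Si4 on one side and to C3 on the other. C3-O2 drops to a single bond.

What is left at C3? As drawn, C3 has two bonds, one to O2 and one to the ring, and it bears no hydrogen. The product is a carbene, with C3 as its carbene carbon.

Does either side carry a charge? Both molecules are drawn neutral, with no formal charge on any atom.

The structures are the gas-phase ones throughout, and a solvent model is laid on them in single-point calculations; each barrier stands above the reactant at its lowest located minimum; every barrier here is an electronic energy at B3LYP-D3(BJ)/def2-SVP.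

For this step the calculation gives a barrier of 36.4 kcal/mol in the gas phase and of 37.5 kcal/mol in a conductor-like polarizable continuum model of acetonitrile; that makes a shift of +1.1 kcal/mol.

In the class as counted, 105 steps, the shifts centre on a median of +1.0 kcal/mol, with eight of ten inside +0.2 kcal/mol to +1.7 kcal/mol; this step is one of the counted; it lies within that span.

With a further step of the class in view, to get the barrier in the conductor-like model of acetonitrile, add 1.0 kcal/mol to the one in the gas phase, the margin being 0.8 kcal/mol, the span's greatest distance from the median; the margin tells how well the one medium's barrier can stand in for the other's, nothing on the continuum model's accuracy; the margin of this class is larger than half of its median shift (0.8 kcal/mol against 1.0 kcal/mol): in eight of ten counted steps the barrier shifts the same way, by +0.2 kcal/mol at one end and +1.7 kcal/mol at the other.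

Taking this step as the case, 36.4 kcal/mol plus 1.0 kcal/mol is 37.4 kcal/mol; the calculation in the conductor-like model of acetonitrile gives 37.5 kcal/mol; the two lie 0.1 kcal/mol apart, inside the margin; had nothing been added, 1.1 kcal/mol would lie between the two.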